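Which bonds change when these two partners join, and how high is the barrier?

Let us take it slowly and start with the groups on each reacting atom in `C[C:6]#[N+:2][S-:9].COC(=O)O[CH:4]=[C:1](C)C>>COC(=O)O[C@@H:4]1[C:6](C)=[N:2][S:9][C:1]1(C)C`. The left-hand partner, `C[C:6]#[N+:2][S-:9]`, is a short chain. C6 carries a methyl group and is drawn with a triple bond to N2, and N2 is bonded to S9, the far end of the chain. N2 bears a formal positive charge and S9 a formal negative charge.

Now look at the other partner, `COC(=O)O[CH:4]=[C:1](C)C`. Its reacting atoms are C4 and C1, joined by a double bond. C4 carries one hydrogen and the oxygen of a methyl carbonate group. C1 carries two methyl groups and no hydrogen, which makes the two ends of this double bond easy to tell apart.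

Next, read across to the product, `COC(=O)O[C@@H:4]1[C:6](C)=[N:2][S:9][C:1]1(C)C`, and follow each atom. C6 is now bonded to C4, a new bond. S9 is now bonded to C1, another new bond. C4-C1 drops to a single bond. C6-N2 is drawn triple in the reactant and double in the product. The nitrogen-sulfur link is single on both sides of the arrow, and the formal charges on N2 and S9 are gone. The drawn product holds a five-membered ring of three carbons, one nitrogen and one sulfur. Every substituent stays on its atom: the methyl group on C6, the carbonate on C4 and the pair of methyl groups on C1. C4 is drawn as a stereocentre in the product.

That settles the bonds, and the height of the barrier comes next. Energies are electronic, at B3LYP-D3(BJ)/def2-SVP; the barrier is counted from the complex of the two partners; each number in a solvent rests on single points at the gas-phase geometries and is set against the gas phase; 0.5 kcal/mol or less counts as about the same. For this step the calculation finds a barrier of 18.4 kcal/mol in the gas phase. In acetonitrile the conductor-like model raises the barrier by 1.1 kcal/mol and SMD raises it by 0.8 kcal/mol. In toluene the conductor-like model raises the barrier by 0.5 kcal/mol and SMD raises it by 0.6 kcal/mol: the first counts as about the same as in the gas phase. In the conductor-like model the barrier comes out 0.6 kcal/mol higher in acetonitrile than in toluene. The charges are IAO charges. The labelled atoms are, as drawn, C6, N2 and S9 of the chain and C4 and C1 of the double bond, where C6-C4 and S9-C1 form, C6-N2 goes from triple to double and C4-C1 drops to a single bond. Signs aside, the labelled atoms bear about as much charge at the transition state as at the reactant end of the path. Take 100 steps computed alike whose labelled atoms bear about as much charge, signs aside, at the transition state: acetonitrile in the conductor-like model lowers the barrier in 48 of them, leaves it about the same in 35 and raises it in 17; this step is among the 17 with the higher barrier; in SMD acetonitrile raises this step's barrier.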